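`CS[C:8](=[S:2])[O:1][C:4](C)(CCOC(C)=O)[CH3:6]>>CS[C:8]([SH:2])=[O:1].CC(=O)OCC[C:4](C)=[CH2:6]`

`CS[C:8](=[S:2])[O:1][C:4](C)(CC(F)(F)F)[CH3:6]>>CS[C:8]([SH:2])=[O:1].C[C:4](CC(F)(F)F)=[CH2:6]`

Read from left to right, both reactions drawn here are of one class: each is a Chugaev elimination.

One group separates the two structures: the acetoxymethyl member carries an acetoxymethyl group where the trifluoromethyl member carries a trifluoromethyl group. Everything else in the two starting molecules is the same. Each is a xanthate of a tertiary alcohol: a methylthio group and the thione sulfur S2 sit on C8, and C8 is joined through O1 to the tertiary carbon C4. C4 also carries two methyl groups, one of them C6 with its hydrogen H6, and a methylene. The changed group is bonded to that methylene. It stands not on an atom that gains or loses a bond, but on a neighbour of one. In both reactions the H6-S2 bond forms, while the H6-C6 and C4-O1 bonds break. C6-C4 rises to a double bond, O1-C8 rises to a double bond, and C8-S2 drops to a single bond. One product is the same for both members: C8 bears the methylthio group, a carbonyl oxygen O1 and a thiol sulfur S2. The other product is an alkene with a terminal methylene, C6, double-bonded to C4, and it keeps the changed group.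

A gap is called only where it is larger than 1.0 kcal/mol; the numbers compared are electronic energies in the gas phase; for either member a barrier is the height above the reactant at its lowest located minimum; no structure is optimised anew for either level: the geometries are those of B3LYP-D3(BJ)/def2-SVP. The acetoxymethyl member's barrier stands at 34.6 kcal/mol and the trifluoromethyl member's at 37.4 kcal/mol at M06-2X/def2-TZVP; the gap is 2.8 kcal/mol, and the lower barrier is the acetoxymethyl member's. For the acetoxymethyl member the barrier at ωB97M-V/def2-TZVP is 32.4 kcal/mol, for the trifluoromethyl member it is 36.0 kcal/mol, a gap of 3.6 kcal/mol with the acetoxymethyl member as the lower. Between M06-2X/def2-TZVP and ωB97M-V/def2-TZVP the two barriers move by -2.2 kcal/mol (the acetoxymethyl member) and -1.4 kcal/mol (the trifluoromethyl member); taken as the trifluoromethyl member's barrier less the acetoxymethyl member's, the gap is +2.8 kcal/mol at M06-2X/def2-TZVP and +3.6 kcal/mol at ωB97M-V/def2-TZVP, a move of 0.8 kcal/mol. Taking the counted pairs of the class together, 118 pairs of 132 reactions, the same change of level moves a barrier by 1.6 kcal/mol in the median and a pair's gap by 0.2 kcal/mol, sizes without sign; eight of ten gaps move by 0.5 kcal/mol or less; of the 78 pairs with a called gap at M06-2X/def2-TZVP the order is the same at ωB97M-V/def2-TZVP for 74, the other way round for none and too close to call for 4; the class's count takes in this pair too. As for a further pair of this class, the gap at ωB97M-V/def2-TZVP is usually found within 0.5 kcal/mol of the gap at M06-2X/def2-TZVP; a single barrier is another matter: its median move, 1.6 kcal/mol, is at least twice the gap's, 0.2 kcal/mol; what is counted is what the change of level does to a pair's gap, not the error of either level. The gap of this pair moves by 0.8 kcal/mol, which lies beyond the 0.5 kcal/mol that covers eight cases of ten; the pair's order holds: the acetoxymethyl member has the lower barrier at M06-2X/def2-TZVP and at ωB97M-V/def2-TZVP.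

How often such an estimate holds was counted on some computed cases of the class; for further cases it may hold less often.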